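`C[C:2](N)=[O:9].C[CH2:6][NH:1][OH:7]`

Both channels begin with the same two molecules, `C[C:2](N)=[O:9]` and `C[CH2:6][NH:1]O`. In the first, the carbonyl carbon C2 bears a methyl group and an amino group and is doubly bonded to O9. In the second, the nitrogen N1 bears a hydrogen, a hydroxyl group and an ethyl group whose methylene carbon is C6; in the labelling of channel 1 the hydroxyl oxygen is O7 and its hydrogen H7.

The fork lies in where C6 and N1 are bonded in the products. Channel 2 is `C[C:2](N)=[O:9].C[CH2:6][NH:1]O>>C[C@:2](N)([O:9][CH2:6]C)[NH:1]O`. Here N1-C2 forms, C6-O9 forms and C6-N1 breaks, while C2-O9 drops to a single bond. The product is one molecule, `C[CH2:6][O:9][C@:2](C)(N)[NH:1]O`, in which C2 bears the methyl group, the amino group, an ethoxy group and the hydroxylamino group. The reacting atoms C2, O9, C6 and N1 form a ring of four atoms at the transition state.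

Channel 1 is `C[C:2](N)=[O:9].C[CH2:6][NH:1][OH:7]>>C[C:2](N)([OH:9])[CH2:6]C.[O:7]=[NH:1]`. Here C6-C2 forms, H7-O9 forms, C6-N1 breaks and O7-H7 breaks. N1-O7 rises to a double bond and C2-O9 drops to a single bond. Two molecules result, `CCC(C)(N)O` and `N=O`. The reacting atoms form a ring of six atoms at the transition state.

From the structures alone, the forecaster reasoned that both channels would be costly transfers of a saturated alkyl carbon away from nitrogen. The forecaster argued that in channel 1 the new nitrogen-oxygen double bond and the other new bonds would offset much of the cost of breaking the bond from ethyl carbon to nitrogen. It reasoned that the six-membered ring would keep its angles near normal. For channel 2 the forecaster pictured a poorly arranged four-membered ring, and it mistakenly thought that the hydroxyl group would make the nitrogen a poor nucleophile toward an amide carbon, though hydroxylamines are in fact good nucleophiles toward carbonyl carbons. It reasoned that no new double bond would compensate there. The forecaster expected that channel 1 would have the lower barrier, with a clear margin.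

On the energies, what follows is electronic energy at B3LYP-D3/TZVP in the gas phase wherever nothing else is named, with each barrier counted from the separate reactants, each as the data set optimised it on its own. The energies are the RGD1 data set's own, at B3LYP-D3/TZVP; the set assigned each saddle point to its reaction with a trained classifier and reports no path followed from any of them at a DFT level; bond orders and charges are ours, at B3LYP-D3(BJ)/def2-SVP on the data set's geometries. As to which barrier lies below the other: the blind forecast that channel 1 would have the lower barrier does not hold: the barrier in electronic energy at B3LYP-D3/TZVP in the gas phase (above the separate reactants, each as the data set optimised it on its own) on channel 2, 68.2 kcal/mol, is lower than that on channel 1, 78.2 kcal/mol. For the size of the separation, the blind forecast of 9.0 kcal/mol for the gap by which channel 1 would lie below the other, both barriers taken in electronic energy at B3LYP-D3/TZVP in the gas phase (above the separate reactants, each as the data set optimised it on its own), came out 19.0 kcal/mol too large. Put as a difference, the barrier in electronic energy at B3LYP-D3/TZVP in the gas phase (above the separate reactants, each as the data set optimised it on its own) of channel 2 lies 10.0 kcal/mol below that of channel 1. No winner is named among these channels: the data set holds further channels from this reactant that are not told here.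

The product sides differ as well: the reaction energy in electronic energy at B3LYP-D3/TZVP in the gas phase (between the molecules of the two sides, each as the data set optimised it on its own) on channel 2, 10.9 kcal/mol, is lower than that on channel 1, 36.6 kcal/mol.

What sets the two saddle points apart is read from the bonds; bond orders are Wiberg bond orders in the IAO basis, at B3LYP-D3(BJ)/def2-SVP on the data set's geometries. In channel 2, N1-C2 has made 87% of its change in bond order at the transition state of channel 2, and C6-O9 has made 40% of its change in bond order. Between these two stands the breaking bond: N1-C2 is further along than C6-N1 at the transition state of channel 2, and at the transition state of channel 2, C6-O9 is less advanced than C6-N1. Over the whole ring, the three forming and breaking bonds have made 63% of their change in bond order on average at the transition state of channel 2.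

In channel 1 the hydrogen transfer and the carbon transfer can be set side by side. For the hydrogen, H7-O9 has made 79% of its change in bond order at the transition state of channel 1, and O7-H7 has made 80% of its change in bond order. For the new carbon-carbon bond, C6-C2 has made 37% of its change in bond order. Against the breaking bond at the same carbon, at the transition state of channel 1, C6-N1 is further along than C6-C2. Over this ring, the four forming and breaking bonds have made 65% of their change in bond order on average at the transition state of channel 1.

What the channels share is said in two statements: the two channels are about the same in the share of its change in bond order that C6-N1 has made and the synchronicity, all at the transition state, and the transition state is late in both channels.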